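`CS[C:4](=[S:1])[O:8][C@@H:6](C(C)=O)[CH2:7]c1ccccc1`

The bonds H7-S1, H7-C7 and C6-O8 are the ones to look for in this reaction: `CS[C:4](=[S:1])[O:8][C@@H:6](C(C)=O)[CH2:7]c1ccccc1>>CS[C:4]([SH:1])=[O:8].CC(=O)/[CH:6]=[CH:7]/c1ccccc1`.

As drawn, from left to right, this step is a Chugaev elimination.

What is the molecule on the left? It is a dithiocarbonate ester, `CS[C:4](=[S:1])[O:8][C@H:6]([CH2:7]c1ccccc1)C(C)=O`. S1 is doubly bonded to C4, C4 is singly bonded to O8, and O8 is joined to C6. A methylthio group stands on C4. C6 bears an acetyl group and is joined to C7, a methylene carbon that bears the phenyl ring and H7.

What stands on the right? There are two molecules. One is `CS[C:4](=[O:8])[SH:1]`, in which the methylthio group stands on C4 beside a carbonyl oxygen, O8, and a thiol group made of S1 and the former H7. The other is the enone `CC(=O)/[CH:6]=[CH:7]/c1ccccc1`, with the acetyl group on C6 and the phenyl ring on C7.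

Which bonds are new, and which are gone? H7-S1 is the new bond. H7-C7 is lost, and C6-O8 breaks. C7-C6 rises to a double bond and O8-C4 rises to a double bond, while C4-S1 drops to a single bond.

What marks the reacting atoms beyond these bonds? C6 is a stereocentre on the left. On the right, the acetyl group and the phenyl ring stand trans across the double bond between C6 and C7. At the transition state the reacting atoms form a ring of six atoms, and its shape is s-cis: the carbonyl group on C6 has its oxygen on the same side of its bond to C6 as the forming double bond C7-C6.

The class is one in which one molecule becomes two; the level is B3LYP-D3(BJ)/def2-SVP in the gas phase, for geometries and harmonic frequencies too; both reaction energies are taken between the separate, relaxed molecules of the two sides, the reactant side's energy being taken off the product side's.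

The correction of this step is -4.3 kcal/mol: its reaction energy is 9.0 kcal/mol in electronic energy and 4.7 kcal/mol with zero-point energy.

Zero-point energy is what vibrations hold even at absolute zero; one molecule ends as two, so some vibrations have turned into free motion, and the product side holds less zero-point energy.

Whatever the class, over 8,144 computed steps in which one molecule becomes two, the largest with 24 non-hydrogen atoms, the correction has a median of -3.8 kcal/mol, and four in five lie between -5.0 kcal/mol and -2.4 kcal/mol; a step of an unknown class can go by this: take 3.8 kcal/mol off its electronic reaction energy, give or take 1.4 kcal/mol.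

Set apart as this class, 152 counted steps show a median correction of -5.0 kcal/mol, with -5.5 kcal/mol to -4.5 kcal/mol for four in five; this step's own correction lies over that range.

The reaction energy with zero-point energy of a further step of this class is estimated by its electronic reaction energy less 5.0 kcal/mol, the margin being 0.5 kcal/mol (how far that range reaches from its median); neither margin says how accurate a reaction energy is at this level: each measures the spread of the correction.

For this step the coarser estimate is 5.2 kcal/mol, the computed value 4.7 kcal/mol: 0.5 kcal/mol away, inside the coarser rule's margin of 1.4 kcal/mol.

By the class's median, 9.0 kcal/mol less 5.0 kcal/mol, the estimate for this step is 4.0 kcal/mol: a gap of 0.7 kcal/mol to the computed 4.7 kcal/mol, outside the class's margin of 0.5 kcal/mol; the nearer estimate is the coarser one.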